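Bonds to make and break in `[CH2:3]=[NH+:7][CH2-:9].FC(F)(F)C[C:6]#[CH:5]>>FC(F)(F)C[C:6]1=[CH:5][CH2:3][NH:7][CH2:9]1`: C3-C5 forms between one end of a three-atom chain and the hydrogen-bearing carbon of the alkyne, C9-C6 forms between the other end of that chain and the inner alkyne carbon, C3-N7 drops to a single bond, and C5-C6 drops to a double bond. One molecule is the chain itself, built from C3, N7 and C9. C3 is a methylene end, double-bonded to N7. N7 carries a formal positive charge and one hydrogen. C9 is the other methylene end, singly bonded to N7, and it carries a formal negative charge. The two charges cancel, and the chain has nothing but hydrogens on its three atoms. The other molecule is an alkyne, with C5 and C6 joined by the triple bond. C5 carries one hydrogen. C6 carries a methylene group, and that methylene carries a trifluoromethyl group. The product holds a new ring of five atoms in which N7 is a neutral amine nitrogen with its one hydrogen, and C3 and C9 are uncharged methylene groups, each joined to a former alkyne carbon. A card (a summary in numbers, counted over reactions of one class) of this reaction's class rests on 39 reactions that we have computed ourselves; each is, as drawn, a 1,3-dipolar cycloaddition of an azomethine ylide to an alkyne; all of them pair an azomethine ylide with a terminal alkyne; where a reaction has more than one path, the card counts the one that bonds the substituted carbon of the alkyne to an unsubstituted carbon end of the dipole; their size: 7 to 11 non-hydrogen atoms in all. At ωB97M-V/def2-TZVP//B3LYP-D3(BJ)/def2-SVP in the gas phase, all energies are electronic; a barrier counts from the separated molecules. -0.1 kcal/mol is the card's median barrier, and -2.4 kcal/mol to 1.9 kcal/mol holds eight of ten of its barriers. For a member left out, the estimate by the others' median lies 1.7 kcal/mol from its calculated barrier on the mean; it comes within two kcal/mol for 69% of the members. This reaction's own estimate, made without it, is -0.1 kcal/mol. The calculation on this reaction itself puts the barrier at -0.2 kcal/mol. Counted from the separated molecules this barrier is negative: the two first bind to a complex, and the saddle point still lies below where they started. Against the card's middle eight tenths this barrier lies inside the span. By 0.1 kcal/mol the estimate is too high: a miss smaller than the card's mean error, 1.7 kcal/mol. Of the two forming bonds the card counts, in each reaction, the shorter and the longer; at the saddle point, for the shorter forming bond (C3-C5 here) the card's middle eight tenths run from 2.39 Å to 2.53 Å, the card's estimate is 2.51 Å, the calculated length 2.52 Å; for the longer forming bond (C9-C6 here) the card's middle eight tenths run from 2.51 Å to 2.66 Å, the card's estimate is 2.55 Å, the calculated length 2.54 Å.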